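What could the forecaster see, and what could it not? It saw the drawn structures and the bonds that change. It saw no energy, no length and no charge from the calculation, and whatever it said about those had to come from the drawing alone. So start where it started, with the step as drawn: `CO/[CH:2]=[CH:3]/[CH:8]=[O:9].C[C:6]1=[CH:7]C1>>CO[C@H:2]1[CH:3]=[CH:8][O:9][C@H:7]2C[C@@:6]12C`. As drawn, from left to right, this step is a hetero-Diels-Alder reaction of a heterodiene with an alkene. The ring that holds the reacting double bond sits under the diene's two inner atoms, and the group on that ring's reacting carbon points away from them. Partner A is `CO/[CH:2]=[CH:3]/[CH:8]=[O:9]`, which bears C2, C3, C8 and O9, and partner B is `C[C:6]1=[CH:7]C1`, which bears C6 and C7.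

What does the drawing itself settle? C2 carries the methoxy group, and the chain runs from C2 through C3 and C8 to the carbonyl oxygen O9. C6 carries the methyl group, and C6 and C7 are the two doubly bonded carbons of a three-membered ring. Two bonds form, C2-C6 and O9-C7, so a six-membered ring closes onto the three-membered ring, which stays. C3-C8 rises to a double bond, while C2-C3, C8-O9 and C6-C7 each drop to a single bond.

The drawing settles nothing beyond that, and the rest had to be reasoned out. The forecaster reasoned that the ring double bond would need only slight further distortion to react. It judged that the methyl group on C6 would tame the reactivity only slightly. The forecaster concluded that the ring alkene would react readily from the complex of the two partners. The forecaster mistakenly supposed that the methoxy group should push C2 toward being the stronger nucleophile; in fact C2, β to the carbonyl, is the electrophilic end, and the methoxy group makes C3 the nucleophilic carbon. The forecaster judged that O9 would stay a weak partner until the carbon-carbon bond had advanced. It expected C2-C6 to be the leading bond and a short one at the transition state. It expected O9-C7 to lag and to remain long there. The forecaster reasoned that two new sigma bonds would make the step strongly exothermic. A transition state close to the reactants should then come with bond lengths still distant from their final values.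

Each of these expectations needs a number of its own. How long is the carbon-carbon contact at the saddle point? The optimised structures have a C2-C6 distance of 1.53 Å at the product end of the path and a C2-C6 distance of 2.21 Å at the transition state. The forecast of 2.10 Å for C2-C6 was 0.11 Å too short, which counts as a hit.

And the carbon-oxygen contact? Here the calculation has an O9-C7 distance of 1.41 Å at the product end of the path and an O9-C7 distance of 2.03 Å at the transition state. The forecast of 2.60 Å for O9-C7 was 0.57 Å too long.

Lengths alone leave open how far each bond has travelled, and for that a measure of bonding has to be defined. Charges are IAO charges and bond orders are Wiberg bond orders in the IAO basis, at B3LYP-D3(BJ)/def2-SVP. The two new bonds show a bond order of 0.33 for C2-C6 at the transition state and a bond order of 0.33 for O9-C7. The chain of partner A carries a bond order of 1.37 for C2-C3, a bond order of 1.36 for C3-C8 and a bond order of 1.50 for C8-O9. The ring of partner B has a bond order of 1.43 for C6-C7. On average the two forming bonds stand at 34% of their change in bond order. The blind forecast that the transition state would be early holds: the transition state is early.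

Do the two new bonds keep pace with each other? O9-C7 and C2-C6 are about equally far along at the transition state, and along the path C2-C6 and O9-C7 change together. The forecast that C2-C6 would lead and O9-C7 lag does not hold. Does the path pause anywhere on the way? Along the path the bonds change in one stage.

Which way does charge pass between the partners? The gap from the HOMO of partner B to the LUMO of partner A at B3LYP-D3(BJ)/def2-SVP, 5.2 eV, is smaller than the gap from the HOMO of partner A to the LUMO of partner B at B3LYP-D3(BJ)/def2-SVP, 7.2 eV. Partner A has taken up 0.09 e of charge at the transition state, and partner B has given up 0.09 e of charge at the transition state.

What remains is the cost, and a cost needs a stated convention. What follows is electronic energy at PBE0-D3(BJ)/def2-TZVP on geometries from B3LYP-D3(BJ)/def2-SVP in the gas phase, with each barrier counted from the complex of the two partners, wherever nothing else is named. What do the partners pay to take up their shapes at the saddle point? The electronic distortion energy of partner A at B3LYP-D3(BJ)/def2-SVP in the gas phase, 12.1 kcal/mol, and that of partner B, 11.9 kcal/mol, are about the same. Against that payment stands an electronic interaction energy of -13.0 kcal/mol between the two distorted partners at the transition state at B3LYP-D3(BJ)/def2-SVP in the gas phase. What does the whole step release? The calculation arrives at a reaction energy of -44.1 kcal/mol at PBE0-D3(BJ)/def2-TZVP//B3LYP-D3(BJ)/def2-SVP in the gas phase, in electronic energy, between the minima at the two ends of the path.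

Does a surrounding medium matter? The barrier, counted from the separated molecules, rises by 2.6 kcal/mol on the way from the gas phase into the SMD (solvation model based on density) continuum model of toluene, at B3LYP-D3(BJ)/def2-SVP, in electronic energy. The barrier, counted from the separated molecules, rises by 3.4 kcal/mol on the way from the gas phase into the SMD (solvation model based on density) continuum model of acetonitrile, at B3LYP-D3(BJ)/def2-SVP, in electronic energy.

How high is the barrier in the gas phase, and how much does the answer hang on the method? With the saddle point and the minima on both sides kept as optimised at B3LYP-D3(BJ)/def2-SVP, the barrier in electronic energy above the complex of the two partners in the gas phase comes to 16.5 kcal/mol at B3LYP-D3(BJ)/def2-SVP, 20.0 kcal/mol at B3LYP/6-31G(d), 18.2 kcal/mol at M06-2X/6-31G(d), 20.3 kcal/mol at ωB97M-V/def2-TZVP and 15.8 kcal/mol at PBE0-D3(BJ)/def2-TZVP. The blind forecast of 12.0 kcal/mol for the barrier in electronic energy above the complex of the two partners at PBE0-D3(BJ)/def2-TZVP//B3LYP-D3(BJ)/def2-SVP in the gas phase was 3.8 kcal/mol too low.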